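What barrier does the step `CCC[NH2+:5][C@](OCC(F)(F)F)([C@H](CO)NC(=O)N[C@@H](CC(N)=O)c1nnc(-c2cnccn2)o1)[O-:9].c1cc[nH:2][c:10](=[O:8])c1>>CCC[NH:5][C@](OCC(F)(F)F)([C@H](CO)NC(=O)N[C@@H](CC(N)=O)c1nnc(-c2cnccn2)o1)[OH:9].c1cc[n:2][c:10]([OH:8])c1` have, and what lengths do O9-H2 and H5-O8 show at its transition state? OrbMol v2, a neural network potential, gave the structures and energies.

The forecaster saw the drawn structures, the list of bonds that change, the level and the medium, and it saw no number from the calculation. In the substrate one carbon carries N5, O9, a trifluoroethoxy group and a side chain. N5 bears H5 and a positive charge, and O9 bears a negative charge. In the pyridone H2 is bonded to N2, and O8 is doubly bonded to C10. As drawn, O9-H2 and H5-O8 form, N5-H5 and N2-H2 break, and O8-C10 drops to a single bond. In the products N5 is neutral, O9 bears the former H2 and O8 bears the former H5. The drawing shows a proton relay through 2-pyridone that turns a zwitterionic tetrahedral adduct into the neutral one.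

The forecaster reasoned that charge separation between atoms on the same carbon would be very costly. It expected the substrate to be a shallow, high-lying minimum. The forecaster judged that neutralization would be strongly downhill, even after paying for what it mistook for the less favourable tautomer of the pyridone (in the gas phase the hydroxy form is slightly more stable). It inferred an early, very low barrier. Zero-point loss in the stretching modes of the moving protons should reduce the free-energy barrier further.

For the lengths, the forecaster reasoned that the two transfers would be concerted but asynchronous. In the forecaster's view, the alkoxide oxygen O9 was the strongest base present. The forecaster assumed that the proton on N2 was reasonably acidic. H2 should therefore stand near the midpoint or somewhat past it toward O9 at the transition state. Negative charge building up on the pyridone should make O8 more basic, and that should pull H5 from N5 afterward. The forecaster pictured H5 closer to N5, with a shortened distance to O8.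

What follows is free energy (Grimme, 1 atm) from OrbMol v2 in the gas phase, with each barrier counted from the minimum at the reactant end of the path, wherever nothing else is named; at that end the molecules lie together as one complex. For the step the calculation finds a -3.0 kcal/mol reaction energy, between the minima at the two ends of the path. Only one starting conformer was followed. The climb comes out as a 1.7 kcal/mol barrier. The blind forecast of 2.5 kcal/mol for the barrier was 0.8 kcal/mol too high, which counts as a hit. A fit to DFT on like steps has the saddle point lowered by three tenths of a kcal/mol.

Now the geometry. The reactant has N5-H5 at 1.04 Å at the reactant end of the path and N2-H2 at 1.05 Å. The product has O9-H2 at 0.99 Å at the product end of the path and H5-O8 at 1.00 Å.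

The Wiberg bond orders come from GFN2-xTB. The forming bonds appear as O9-H2 with a bond order of 0.52 at the transition state and H5-O8 with a bond order of 0.18. The breaking bonds appear as N5-H5 with a bond order of 0.70 and N2-H2 with a bond order of 0.34. The carbon-oxygen bond of the pyridone appears as O8-C10 with a bond order of 1.38. N2-H2 at the transition state, 1.37 Å, is longer than N5-H5, 1.09 Å.

For the new bond to H2, the optimised structure has O9-H2 at 1.14 Å at the transition state. The forecast of 1.22 Å for O9-H2 was 0.08 Å too long, which counts as a hit. The new bond to O8 comes with H5-O8 at 1.50 Å. The forecast of 1.40 Å for H5-O8 was 0.10 Å too short, which counts as a hit. The potential imitates ωB97M-V/def2-TZVPD.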